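What has to happen to the bonds in `[CH3:5][OH:4].C1COC([CH:7]=[O:3])O1>>[CH2:5]=[O:4].C1COC([CH2:7][OH:3])O1`, and how high is the barrier of this step?

Two bonds have to be made, H5-C7 and H4-O3, and two have to be broken, H5-C5 and O4-H4. The step drawn here, read from left to right, is an uncatalysed transfer of two hydrogens from an alcohol to a carbonyl group. The alcohol is methanol: C5 carries three hydrogens, H5 among them, and O4 carries H4. The carbonyl partner is an aldehyde: C7 is double-bonded to O3, bears one hydrogen, and is attached to the ring carbon between the two oxygens of a five-membered ring. On the methanol side C5-O4 rises to a double bond, giving formaldehyde. On the aldehyde side C7-O3 drops to a single bond. C7 now bears the former H5 and O3 bears the former H4, a new hydroxyl group.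

In this class two molecules meet at the saddle point; level, geometries and harmonic frequencies: B3LYP-D3(BJ)/def2-SVP, gas phase; both barriers count from the separated molecules. A barrier with zero-point energy is the electronic barrier plus the change in the energy that vibrations retain at absolute zero. This step's barrier goes from 19.2 kcal/mol in electronic energy to 16.9 kcal/mol with zero-point energy: by -2.3 kcal/mol. 131 of this class's steps give a median correction of -2.4 kcal/mol; their middle four fifths span -2.9 kcal/mol to -2.0 kcal/mol; the step told here lies inside that range. A margin of 0.5 kcal/mol around the electronic barrier less 2.4 kcal/mol took in at least four in five of these steps: keep it for a further step. Applied here the rule yields 16.8 kcal/mol, the calculation 16.9 kcal/mol; that leaves 0.1 kcal/mol, which is inside the margin. B3LYP-D3(BJ)/def2-SVP puts this step's electronic barrier too low: on the same geometries ωB97M-V/def2-TZVP gives 28.2 kcal/mol.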